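What do the drawings say for certain? The trifluoromethyl member is `[CH2:6]=[C:9]([CH2:5][S@@+:7](C)[CH-:1]C(=O)OC)C(F)(F)F` and the methoxy member is `[CH2:6]=[C:9]([CH2:5][S@+:7](C)[CH-:1]C(=O)OC)OC`. Each has an ester group on C1, with S7 bonded to C1, to a methyl group and to C5. C5 is bonded to C9, which bears the varied group and a double bond to C6. The formal charges are negative on C1 and positive on S7. With labels, the trifluoromethyl step is `COC(=O)[CH-:1][S@+:7](C)[CH2:5][C:9](C(F)(F)F)=[CH2:6]>>COC(=O)[C@H:1]([CH2:6][C:9](C(F)(F)F)=[CH2:5])[S:7]C` and the methoxy step is `COC(=O)[CH-:1][S@@+:7](C)[CH2:5][C:9](OC)=[CH2:6]>>COC(=O)[C@@H:1]([CH2:6][C:9](OC)=[CH2:5])[S:7]C`. In both, C6-C1 forms, C5-S7 breaks, C9-C5 rises to a double bond and C6-C9 drops to a single bond. The one change stands on C9, next to C5 and C6, and C9 itself is in neither the forming nor the breaking bond.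

What should that group do? One would expect C1 to attack C6 as a nucleophile, much as in a conjugate addition. The forecaster reasoned that a trifluoromethyl group would make C6 more electrophilic and would stabilize anionic character on C9. It reasoned that a methoxy group would feed density into the alkene and would repel the incoming carbanion. The forecaster expected the trifluoromethyl member to have the lower barrier and guessed a size for the gap.

Energies are given in electronic energy at ωB97M-V/def2-TZVP//B3LYP-D3(BJ)/def2-SVP in the gas phase, unless something else is named, and a barrier is counted from the reactant at its lowest located minimum. The blind forecast that the trifluoromethyl member would have the lower barrier holds: the barrier in electronic energy above the reactant at its lowest located minimum at ωB97M-V/def2-TZVP//B3LYP-D3(BJ)/def2-SVP in the gas phase for the methoxy member, 19.4 kcal/mol, is higher than that for the trifluoromethyl member, 12.8 kcal/mol. How far apart do the two barriers stand? The barrier in electronic energy above the reactant at its lowest located minimum at ωB97M-V/def2-TZVP//B3LYP-D3(BJ)/def2-SVP in the gas phase of the trifluoromethyl member lies 6.6 kcal/mol below that of the methoxy member. The blind forecast of 3.0 kcal/mol for the gap by which the trifluoromethyl member would lie below the other, both barriers taken in electronic energy above the reactant at its lowest located minimum at ωB97M-V/def2-TZVP//B3LYP-D3(BJ)/def2-SVP in the gas phase, came out 3.6 kcal/mol too small. And at the level that supplied the geometries? The barrier in electronic energy above the reactant at its lowest located minimum at B3LYP-D3(BJ)/def2-SVP in the gas phase for the methoxy member, 9.8 kcal/mol, is higher than that for the trifluoromethyl member, 6.5 kcal/mol.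

The saddle points need a measure before anything is said about them. Charges are IAO charges and bond orders are Wiberg bond orders in the IAO basis, at B3LYP-D3(BJ)/def2-SVP. Where on the path do they stand? The transition state is early in both members. In the calculation, the mean share of their change in bond order that the two forming and breaking bonds have made at the transition state of the methoxy member, 33%, is larger than that at the transition state of the trifluoromethyl member, 22%. How evenly do the forming and breaking bonds change? The synchronicity at the transition state of the methoxy member, 0.50, is smaller than that at the transition state of the trifluoromethyl member, 0.67. Can the two bonds be told apart in the methoxy member? At the transition state of the methoxy member, C6-C1 is less advanced than C5-S7.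

What do the reacting atoms carry? Start at C6, beside the varied group: the charge on C6 at the transition state of the trifluoromethyl member, -0.25 e, is more positive than that at the transition state of the methoxy member, -0.35 e. Its partner in the new bond is C1: the charge on C1 at the transition state of the trifluoromethyl member, -0.49 e, is more negative than that at the transition state of the methoxy member, -0.46 e. Then comes the sulfur end of the breaking bond: the charge on S7 at the transition state of the trifluoromethyl member, 0.59 e, is more positive than that at the transition state of the methoxy member, 0.52 e. At the carbon end, the calculation has this for C5: the charge on C5 at the transition state of the methoxy member, -0.35 e, and that at the transition state of the trifluoromethyl member, -0.34 e, are about the same.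

Where does the step end? The reaction energy in electronic energy between the separate, relaxed molecules of the two sides at ωB97M-V/def2-TZVP//B3LYP-D3(BJ)/def2-SVP in the gas phase for the methoxy member, -35.6 kcal/mol, and that for the trifluoromethyl member, -35.0 kcal/mol, are about the same.

Does the mean share of bond change at the transition state go along with the barrier in this pair?

In this pair the lower barrier in electronic energy above the reactant at its lowest located minimum at ωB97M-V/def2-TZVP//B3LYP-D3(BJ)/def2-SVP in the gas phase goes with the smaller mean share of their change in bond order that the two forming and breaking bonds have made at the transition state.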